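`C[C:9]([CH3:6])=[CH:1]/[C:7](C)=[N:3]/c1ccc(F)cc1>>C[C:9](=[CH2:6])/[CH:1]=[C:7](/C)[NH:3]c1ccc(F)cc1`

`CCC/[N:3]=[C:7](\C)[CH:1]=[C:9](C)[CH3:6]>>CCC[NH:3]/[C:7](C)=[CH:1]\[C:9](C)=[CH2:6]`

Each of the two reactions drawn here, read from left to right, is a [1,5] sigmatropic shift of hydrogen from a methyl group, cis to the imine carbon and facing the lone pair of nitrogen, to the nitrogen of a 1-azadiene, giving a dienamine.

One group is swapped between the two structures, the group on N3: the 4-fluorophenyl member has a benzene ring there, with fluorine para to N3, and the propyl member has a straight chain of three carbons. Everything else is the same in both. Each starting molecule is an imine joined to an alkene: N3 is double-bonded to C7, C7 carries a methyl group and is joined to C1, and C1 is double-bonded to C9, which carries two methyl groups. One of those two methyls is C6, and it gives up H6. For both members, H6-C6 breaks and H6-N3 forms in the same step. The double bonds shift along the chain with it: C7-N3 drops to a single bond, C1-C7 rises to a double bond, C9-C1 drops to a single bond, and C6-C9 rises to a double bond. The changed group sits directly on N3, the atom that receives H6, and its own bonds stay as drawn. The products are dienamines: N3 now carries the former H6, C7 and the changed group, and the chain ends in a methylene at C6, with the second methyl still on C9.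

Every barrier below is an electronic energy at B3LYP-D3(BJ)/def2-SVP; the energies in both media rest on the geometries optimised in the gas phase; the zero of both barriers is the reactant at its lowest located minimum; a gap is called only where it is larger than 1.0 kcal/mol.

The 4-fluorophenyl member's barrier stands at 24.9 kcal/mol and the propyl member's at 23.6 kcal/mol in the gas phase: the two lie 1.3 kcal/mol apart, and the propyl member has the lower barrier.

For the 4-fluorophenyl member the barrier in a conductor-like polarizable continuum model of acetonitrile is 25.3 kcal/mol, for the propyl member it is 23.7 kcal/mol, a gap of 1.6 kcal/mol with the propyl member as the lower.

Going from the gas phase to the conductor-like model of acetonitrile, the barrier of the 4-fluorophenyl member moves by +0.4 kcal/mol, that of the propyl member by +0.1 kcal/mol; taken as the propyl member's barrier less the 4-fluorophenyl member's, the gap is -1.3 kcal/mol in the gas phase and -1.6 kcal/mol in the conductor-like model of acetonitrile, a move of 0.3 kcal/mol.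

For the 188 pairs counted in this class, which 146 reactions make up, the same change of medium moves a barrier by 0.5 kcal/mol in the median and a pair's gap by 0.4 kcal/mol, sizes without sign; eight of ten gaps move by 0.9 kcal/mol or less; the order that is called in the gas phase, in 106 pairs, stands in the conductor-like model of acetonitrile in 99, is turned round in none and is too close to call in 7; this pair is one of those counted.

When a further pair of the class is taken up, the gap in the conductor-like model of acetonitrile is estimated as the gap in the gas phase, plus or minus 0.9 kcal/mol in eight cases of ten; against a gap's 0.4 kcal/mol, a barrier's own median move is 0.5 kcal/mol: more, but not twice as much; how true the continuum model is lies outside these numbers.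

For this pair the gap's move is 0.3 kcal/mol: within the 0.9 kcal/mol that covers eight cases of ten; the pair's order holds: the propyl member has the lower barrier in the gas phase and in the conductor-like model of acetonitrile.

How often such an estimate holds was counted on some computed cases of the class; for further cases it may hold less often.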